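`C[B:6](C)[CH2:9][C:4](C)=[O:3]>>C[B:6](C)[O:3][C:4](C)=[CH2:9]`

`COc1ccccc1[C:4](=[O:3])[CH2:9][B:6](C)C>>COc1ccccc1[C:4]([O:3][B:6](C)C)=[CH2:9]`

Read from left to right, both reactions drawn here are of one class: each is a 1,3-shift of boron from carbon to oxygen in an alpha-boryl ketone.

The two drawings differ at one place, the group on C4. In the methyl member that group is a methyl group. In the 2-methoxyphenyl member it is a benzene ring joined to C4 through one ring carbon, with a methoxy group on the ring carbon right beside that point of attachment. The rest of the two reactants is alike: each is a ketone in which C4 is the carbonyl carbon, double-bonded to O3 and single-bonded to the methylene carbon C9, and C9 carries B6, a boron atom with two methyl groups of its own. In both members B6-O3 forms and B6-C9 breaks. C9-C4 rises to a double bond and C4-O3 drops to a single bond. The changed group stands directly on C4, the middle atom of the chain O3, C4, C9. C4 keeps the same neighbours from reactant to product, and B6 is bonded to it in neither drawing. The products are boron enol ethers: C9 is a terminal methylene carbon double-bonded to C4, and O3 links C4 to B6.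

The geometries come from B3LYP-D3(BJ)/def2-SVP for both kinds of energy, the harmonic frequencies from the same level; the numbers compared are barriers at B3LYP-D3(BJ)/def2-SVP in the gas phase; both members' barriers are counted from the reactant at its lowest located minimum; a gap is called only where it is larger than 1.0 kcal/mol; for the free energies every molecule counts as an ideal gas at 1 atm and 298.15 K.

In electronic energy, the methyl member has a barrier of 9.7 kcal/mol and the 2-methoxyphenyl member one of 13.0 kcal/mol; between the two lies a gap of 3.3 kcal/mol, the methyl member being the lower.

For the methyl member the barrier in free energy is 11.1 kcal/mol, for the 2-methoxyphenyl member it is 12.2 kcal/mol; between the two lies a gap of 1.1 kcal/mol, the methyl member being the lower.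

Between electronic energy and free energy the two barriers move by +1.4 kcal/mol (the methyl member) and -0.8 kcal/mol (the 2-methoxyphenyl member); the gap, the 2-methoxyphenyl member's barrier less the methyl member's, goes from +3.3 kcal/mol to +1.1 kcal/mol: a move of 2.2 kcal/mol.

Over 30 counted pairs, made of 35 reactions of this class, a barrier's move has a median size of 1.4 kcal/mol, a gap's move one of 1.0 kcal/mol, and eight of ten gaps move by no more than 2.0 kcal/mol; of the 23 pairs with a called gap in electronic energy the order is the same in free energy for 19, the other way round for none and too close to call for 4; the class's count takes in this pair too.

Turning to a further pair of the class, carry the gap over from electronic energy to free energy unchanged and allow 2.0 kcal/mol, which covers eight cases of ten; a single barrier moves further, though by less than twice as much: 1.4 kcal/mol in the median against 1.0 kcal/mol; none of these numbers says how accurate the harmonic treatment is.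

With 2.2 kcal/mol, the move of this pair's gap lies beyond the allowance of 2.0 kcal/mol; the pair's order holds: the methyl member has the lower barrier in electronic energy and in free energy.

How often such an estimate holds was counted on some computed cases of the class; for further cases it may hold less often.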